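`[c:3]1([c:6](ccc[cH:8]1)[Cl:10])-[c:5]1[c:7](/c(=N\[H])[nH]c(-c2ccc(cc2)Br)[cH:2]1)[C:4]#N`

The part that moves is the single bond C5-C3 in `[c:3]1([c:6](ccc[cH:8]1)[Cl:10])-[c:5]1[c:7](/c(=N\[H])[nH]c(-c2ccc(cc2)Br)[cH:2]1)[C:4]#N`. This bond joins a six-membered ring, which holds a ring nitrogen with its hydrogen, to a chlorophenyl ring that begins at C3. In the first ring, an imine sits on the carbon bonded to C7 and to the ring nitrogen, and a bromophenyl group sits on the carbon bonded to the ring nitrogen and to C2. No other part of the drawing changes its bonds, and start and end are drawn alike. What happens here is a turn around the bond linking two aromatic rings, through the plane. The task is to follow the neighbours of the moving bond through that passage. Around C5-C3, C2 bears a hydrogen, C7 bears a cyano group, C8 bears a hydrogen and C6 bears a chlorine. A neural network potential named OrbMol v2 gave the energies and structures. The drawing leaves several things open. How far do the rings turn? Which atoms come nearest on each edge? Does the moving bond stretch, and does the angle at C3 give way? How much energy does the passage cost, and does either end lie lower? The shape is read before the turn, at the saddle point and after the turn. Going through the plane brings C7 past C8 and C2 past C6. The angle between the two ring planes moves from about 65° through 1° at the saddle point to about 65°. At the transition state the dihedral angle C7-C5-C3-C6 comes to -179°. Where C7 passes C8, C4···H8 closes to 2.02 Å at the transition state. On the edge where C2 faces C6, the closest contact at the transition state is H2···Cl10 at 2.20 Å. The potential imitates ωB97M-V/def2-TZVPD. C5-C3 passes from 1.49 Å through 1.51 Å at the saddle point to 1.49 Å. The angle C5-C3-C8 moves from 120° before the turn to 119° in the transition structure and to 120° after the turn. The energies come last. Gas-phase electronic energy is meant, measured from the first minimum. The passage requires a climb of 14.9 kcal/mol to the saddle point. The barrier belongs to a single starting conformer. The end minus the start is 0.4 kcal/mol, too little to call one the lower. The passage with C7 facing C6 was not computed.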